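`CC(C)C(C)(C)[C:6]#[CH:2].C[B:8](Cl)[Cl:5]`

The bonds to make are C6-B8 and C2-Cl5, the bond to break is B8-Cl5, and the whole change is drawn as `CC(C)C(C)(C)[C:6]#[CH:2].C[B:8](Cl)[Cl:5]>>CC(C)C(C)(C)/[C:6](=[CH:2]/[Cl:5])[B:8](C)Cl`. The step drawn here, read from left to right, is a haloboration of an alkyne, boron and the halogen adding to one side over four centres. The alkyne `[CH:2]#[C:6]C(C)(C)C(C)C` is a terminal one: C2 carries the one hydrogen, and C6 carries a carbon with two methyl groups and an isopropyl group on it. The boron partner `C[B:8](Cl)[Cl:5]` has a methyl group and two chlorines on B8, and Cl5 is the chlorine that has to travel from B8 over to C2. The other chlorine stays on boron, as does the methyl group. In `C[B:8](Cl)/[C:6](=[CH:2]\[Cl:5])C(C)(C)C(C)C` boron stands on C6, chlorine stands on C2, C2 keeps its hydrogen, and a double bond joins C6 and C2. The groups on the carbon next to C6 are the same on both sides of the arrow. So both starting molecules end up as one, with nothing lost. The drawing gives me where the atoms go; the cost and the order of the bond changes are matters for the calculation.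

First the ground rules: unless something else is named, barriers are counted from the complex of the two partners and given in electronic energy, in the gas phase, at B3LYP-D3(BJ)/def2-SVP. The bond orders are of Wiberg's kind, in the IAO basis.

Take the four atoms C6, B8, C2 and Cl5 and note where they stand: at 1% of the stretch of the path in which the bonds change, the electronic energy at B3LYP-D3(BJ)/def2-SVP in the gas phase is 9.6 kcal/mol above the complex of the two partners, with C6-B8 at 2.60 Å (bond order 0.08), C2-Cl5 at 2.92 Å (0.01), B8-Cl5 at 1.79 Å (1.12).

Where does the transition state lie? The transition state comes at 49% of the stretch of the path in which the bonds change. How high is it? The climb to it comes out as a barrier of 21.8 kcal/mol at B3LYP-D3(BJ)/def2-SVP in the gas phase, in electronic energy, above the complex of the two partners. Beside that stands a barrier of 23.6 kcal/mol at ωB97M-V/def2-TZVP//B3LYP-D3(BJ)/def2-SVP in the gas phase, in electronic energy, above the complex of the two partners.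

How much of the bond change has been done at that point? The three forming and breaking bonds have made 43% of their change in bond order at the transition state, on average: by that measure (under 40% early, over 60% late) it is central; where it lies on the way, in per cent of the stretch, is another measure. Which of the two new bonds has come further at the transition state? At the transition state, C6-B8 is further along than C2-Cl5. And how does C6-B8 stand against B8-Cl5, the bond that has to go? C6-B8 is further along than B8-Cl5 at the transition state.

Do the bonds change together or one after the other? Along the path C2-Cl5 lags behind C6-B8, and along the path B8-Cl5 lags behind C6-B8. Along the path C2-Cl5 and B8-Cl5 change together. Marked along the way, C6-B8 is half changed at 39% of the stretch of the path in which the bonds change; C2-Cl5 is half changed at 60% of that stretch; B8-Cl5 is half changed at 60% of that stretch. The path has a single stage.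

Now read B8, Cl5 and C2 once more: at 75% of the stretch of the path in which the bonds change, the electronic energy at B3LYP-D3(BJ)/def2-SVP in the gas phase is 10.4 kcal/mol above the complex of the two partners, with C6-B8 at 1.58 Å (bond order 0.89), C2-Cl5 at 1.95 Å (0.84), B8-Cl5 at 2.25 Å (0.40). At 75% of that stretch the path is not yet at its end: the energy there lies 16.4 kcal/mol above the minimum at the product end of the path. The calculation gives a -6.0 kcal/mol reaction energy at B3LYP-D3(BJ)/def2-SVP in the gas phase, in electronic energy, between the minima at the two ends of the path.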